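One look at `C[S@:2](=[O:8])[C@@:3](C)(c1ccc(F)cc1)[CH3:5]>>C[S:2][OH:8].C[C:3](c1ccc(F)cc1)=[CH2:5]` goes straight to the oxygen O8 on sulfur and to the hydrogen H5 on the methyl carbon C5. The step drawn here, read from left to right, is a sulfoxide syn elimination. C3 carries the para-fluorophenyl ring and two methyl groups, one of them C5, and S2 carries O8 and a further methyl group. As drawn, H5-O8 forms, H5-C5 breaks and C3-S2 breaks, while S2-O8 drops to a single bond, C5-C3 rises to a double bond and the styrene-type alkene leaves the sulfur fragment behind.

The forecaster reasoned that a hydrogen on an unactivated methyl group would make the transfer of H5 the part that costs energy. It reasoned that the fully substituted C3 and the conjugated product should pull the barrier down somewhat against a plain sulfoxide. The forecaster thought that O8 would be a strong internal base in the compact ring through S2, O8, H5, C5 and C3. It concluded that H5 should sit roughly midway between C5 and O8. The forecaster guessed a figure for the barrier and for each of the two bonds to H5. It concluded that the transition state should stand near the middle of the path.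

Now for the computed structures. The calculation locates a saddle point with a single imaginary frequency of 897i cm-1, and the path runs in one stage. As for what moves at that point, H5-O8 makes up 55% of the stretching of the three forming and breaking bonds in the imaginary mode, H5-C5 makes up 44% of the stretching of the three forming and breaking bonds in the imaginary mode and C3-S2 makes up 0% of the stretching of the three forming and breaking bonds in the imaginary mode. The optimised structure has an angle H5-C5-C3-S2 of 0° at the transition state.

Take the carbon side of the hydrogen shift. The path starts with H5-C5 at 1.10 Å at the reactant end of the path. The saddle point has H5-C5 at 1.29 Å at the transition state. The forecast of 1.35 Å for H5-C5 came out 0.06 Å too long, which counts as a hit.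

On the oxygen side the path finishes with H5-O8 at 0.98 Å at the product end of the path. The saddle point has H5-O8 at 1.32 Å at the transition state. The forecast of 1.30 Å for H5-O8 came out 0.02 Å too short, which counts as a hit.

The carbon-sulfur bond is the remaining one to read, running from C3-S2 at 1.93 Å at the reactant end of the path to C3-S2 at 2.62 Å at the transition state.

Next come the electrons, and the charges are IAO charges and the bond orders are of Wiberg's kind, in the IAO basis, at B3LYP-D3(BJ)/def2-SVP. The two bonds to the moving hydrogen show an H5-C5 bond order of 0.52 at the transition state and an H5-O8 bond order of 0.37. The heavy-atom skeleton shows a C3-S2 bond order of 0.28 and a C5-C3 bond order of 1.31. H5-C5 stands at 48% of its change in bond order, and H5-O8 stands at 45% of its change in bond order. C3-S2 stands at 63% of its change in bond order. H5-C5 and H5-O8 are about equally far along at the transition state, and along the path H5-C5 and H5-O8 change together. The three forming and breaking bonds have made 52% of their change in bond order on average at the transition state, and the structure has a synchronicity of 0.89 at the transition state. The blind forecast that the transition state would be central holds: the transition state is central.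

Charge moves over the same stretch of path. Sulfur starts with 1.00 e on S2 at the reactant end of the path and has 0.58 e on S2 at the transition state. The oxygen starts with -0.87 e on O8 at the reactant end of the path and has -0.69 e on O8 at the transition state. The moving hydrogen starts with 0.12 e on H5 at the reactant end of the path and has 0.23 e on H5 at the transition state. The carbon that loses sulfur starts with -0.06 e on C3 at the reactant end of the path and has 0.07 e on C3 at the transition state.

What remains is the cost of the step. Barriers are counted from the reactant at its lowest located minimum; unless something else is named they are given in electronic energy, in the gas phase, at ωB97M-V/def2-TZVP//B3LYP-D3(BJ)/def2-SVP. Between the two sides of the equation, the calculation has a reaction energy of 18.4 kcal/mol in electronic energy between the separate, relaxed molecules of the two sides at ωB97M-V/def2-TZVP//B3LYP-D3(BJ)/def2-SVP in the gas phase.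

The surroundings come next. Going from the gas phase to a conductor-like polarizable continuum model of acetonitrile at B3LYP-D3(BJ)/def2-SVP, in electronic energy, raises the barrier, counted from the reactant at its lowest located minimum, by 1.6 kcal/mol. Going from the gas phase to a conductor-like polarizable continuum model of toluene at B3LYP-D3(BJ)/def2-SVP, in electronic energy, moves the barrier, counted from the reactant at its lowest located minimum, by 0.9 kcal/mol, which counts as about the same.

For the climb itself, on the geometries optimised at B3LYP-D3(BJ)/def2-SVP, the saddle point's and those of the minima on both sides, the barrier in electronic energy above the reactant at its lowest located minimum in the gas phase comes to 19.8 kcal/mol at B3LYP-D3(BJ)/def2-SVP, 28.8 kcal/mol at PBE0-D3(BJ)/def2-TZVP, 28.5 kcal/mol at ωB97X-D/6-311+G(d,p), 26.7 kcal/mol at ωB97X-D/def2-SVP and 34.3 kcal/mol at ωB97M-V/def2-TZVP. The blind forecast of 26.0 kcal/mol for the barrier in electronic energy above the reactant at its lowest located minimum at ωB97M-V/def2-TZVP//B3LYP-D3(BJ)/def2-SVP in the gas phase came out 8.3 kcal/mol too low.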